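`[H]/N=[C:9](/N)[NH:6][N:2]=[C:3](C)C`

A: Two bonds carry this step. C9-N2 forms and N6-C9 breaks. The amidine carbon C9 leaves the nitrogen N6 and ends on its neighbour N2.

B: Show me both ends.

A: The reactant is `[H]/N=[C:9](/N)[NH:6][N:2]=[C:3](C)C`, the product `[H]/N=[C:9](/N)[N+:2](=[C:3](C)C)[NH-:6]`. In the reactant N6 bears a hydrogen and links C9 to N2, while N2 is doubly bonded to C3, the carbon with the two methyl groups. In the product N2 holds C9, C3 and N6 and is drawn with a positive formal charge. N6 keeps its hydrogen, has N2 as its only heavy neighbour, and is drawn with a negative formal charge.

B: So C9 migrates between two atoms that are bonded to each other. What do the reacting atoms look like at the saddle point?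

A: C9, N6 and N2 form a ring of three atoms there.

B: Then my questions. How high is the climb to that ring? And how does the number move when the same stationary points are evaluated at other levels?

A: The convention comes before any number: the level is B3LYP-D3(BJ)/def2-SVP in the gas phase and the energies are given in electronic energy, unless something else is named; a barrier is counted from the minimum at the reactant end of the path.

B: Fine. The barriers, then, with the geometry's own level at the head.

A: For the migration of C9 the calculation gives this result: the barrier in electronic energy above the minimum at the reactant end of the path in the gas phase, always with the saddle point and the minima on both sides as optimised at B3LYP-D3(BJ)/def2-SVP, comes to 65.7 kcal/mol at B3LYP-D3(BJ)/def2-SVP, 65.3 kcal/mol at B3LYP/def2-SVP and 67.5 kcal/mol at ωB97M-V/def2-TZVP.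

B: And the reaction energies between `[H]/N=C(/N)NN=C(C)C` and `[H]/N=C(/N)[N+]([NH-])=C(C)C`?

A: The geometry's own level gives a 27.2 kcal/mol reaction energy in electronic energy between the minima at the two ends of the path at B3LYP-D3(BJ)/def2-SVP in the gas phase. Next comes a 27.7 kcal/mol reaction energy in electronic energy between the minima at the two ends of the path at B3LYP/def2-SVP//B3LYP-D3(BJ)/def2-SVP in the gas phase. The third level yields a 30.1 kcal/mol reaction energy in electronic energy between the minima at the two ends of the path at ωB97M-V/def2-TZVP//B3LYP-D3(BJ)/def2-SVP in the gas phase.

B: Now the shifts in the barrier. What does the dispersion term do?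

A: According to the calculation, at B3LYP-D3(BJ)/def2-SVP, in electronic energy, the D3(BJ) dispersion term moves the barrier, counted from the minimum at the reactant end of the path, by 0.4 kcal/mol, which counts as about the same.

B: And the change of level for the single point?

A: For this saddle point, going from B3LYP-D3(BJ)/def2-SVP to ωB97M-V/def2-TZVP//B3LYP-D3(BJ)/def2-SVP, in electronic energy in the gas phase, raises the barrier, counted from the minimum at the reactant end of the path, by 1.8 kcal/mol.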